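`COC(=O)[C:1](/[CH:9]=[N:3]/c1ccco1)=[N+:6]=[N-:5]`

Which of N3-N5, C9-C1 and N3-C9 have to be made or broken in `COC(=O)[C:1](/[CH:9]=[N:3]/c1ccco1)=[N+:6]=[N-:5]>>COC(=O)[c:1]1[cH:9][n:3](-c2ccco2)[n:5][n:6]1`?

As drawn, from left to right, this step is a ring closure of an alpha-diazoimine to a 1,2,3-triazole.

What is the molecule on the left? It is an open chain. C1 carries a diazo unit, with N6 bonded to C1 and N5 at the end of the chain; N6 bears a formal plus charge and N5 a formal minus charge. C1 also bears the methyl ester group and is bonded to C9. C9 bears one hydrogen and is double-bonded to N3, and N3 carries a furan ring through the ring carbon next to the furan oxygen.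

What is the molecule on the right? It has no formal charges, and its new ring has five members, two carbons and three nitrogens. In that ring C1 is bonded to C9, C9 to N3, N3 to N5, N5 to N6, and N6 back to C1.

Which bonds change? N3-N5 is the new bond, and it closes the ring. No bond is gone from the drawing. With the ring written in alternating single and double bonds, C9-C1 rises to a double bond, and N3-C9 and C1-N6 each drop to a single bond.

The energies are electronic, in the gas phase; the two levels differ in how the energy is computed, not in the structures: the geometries are those of B3LYP-D3(BJ)/def2-SVP; reaction energies are differences between the reactant and the product, each at its lowest located minimum.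

From B3LYP-D3(BJ)/def2-SVP to B3LYP-D3(BJ)/def2-TZVP this step's reaction energy goes from -6.8 kcal/mol to -5.1 kcal/mol; that is a shift of +1.7 kcal/mol.

Among the 92 steps counted for this class, the median shift is +2.3 kcal/mol, with eight of ten between +1.9 kcal/mol and +2.8 kcal/mol; among those counted, this step lies under that span.

For a further step in this class, add 2.3 kcal/mol to its reaction energy at B3LYP-D3(BJ)/def2-SVP to estimate the one at B3LYP-D3(BJ)/def2-TZVP, with a margin of 0.5 kcal/mol, as far as that span reaches from the median; the margin is on the shift between the two levels alone, not on how accurate either level is.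

This step by the rule: -6.8 kcal/mol plus 2.3 kcal/mol comes to -4.5 kcal/mol, against -5.1 kcal/mol at B3LYP-D3(BJ)/def2-TZVP, a gap of 0.6 kcal/mol, outside the margin.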